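`FC(F)(F)C(F)(F)[c:7]1[cH:9][cH:8][cH:2][c:10]([O:3][CH2:12][CH:4]=[CH2:11])[cH:1]1`

Let us put the molecule on the board and read it slowly. We have a benzene ring with two substituents on it, and one ring carbon stands between them. That carbon is C1, which carries a hydrogen. One of its ring neighbours, C10, bears the ether oxygen O3; the other, C7, bears the pentafluoroethyl group. From O3 an allyl chain runs on: C12 is its methylene next to oxygen, C4 its middle carbon and C11 its terminal methylene, with C4-C11 drawn as the double bond. The remaining ring carbons C2, C8 and C9 carry hydrogen only. Here is the step as drawn, reactant and product with their labels: `FC(F)(F)C(F)(F)[c:7]1[cH:9][cH:8][cH:2][c:10]([O:3][CH2:12][CH:4]=[CH2:11])[cH:1]1>>FC(F)(F)C(F)(F)[C:7]1=[CH:9][CH:8]=[CH:2][C:10](=[O:3])[C@@H:1]1[CH2:11][CH:4]=[CH2:12]`.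

As drawn, from left to right, this step is a Claisen-type [3,3]-sigmatropic rearrangement of an allyl vinyl or allyl aryl ether, sulfide or amine.

Comparing the two sides, we see that C1-C11 forms and O3-C12 breaks. C10-O3 and C12-C4 each rise to a double bond, and C4-C11 drops to a single bond. Around the ring, C1-C10, C7-C1, C10-C2 and C8-C9 each drop to a single bond, and C2-C8 and C9-C7 each rise to a double bond. C1 keeps its hydrogen and now also holds C11. We have two questions for the path, and we will ask each one at the spot where the path can answer it.

Some conventions go on the board next. Unless something else is named, an energy here is an electronic energy at B3LYP-D3(BJ)/def2-SVP in the gas phase, and a barrier is counted from the minimum at the reactant end of the path. For the bonds, by bond order is meant the Wiberg bond order in the IAO basis.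

We keep our eyes on C1-C11 and O3-C12, the two bonds that form and break. 50% into the stretch of the path in which the bonds change, the electronic energy at B3LYP-D3(BJ)/def2-SVP in the gas phase stands at 32.6 kcal/mol above the minimum at the reactant end of the path; C1-C11 is 2.26 Å long (bond order 0.31), O3-C12 is 2.09 Å long (0.34).

Where does the transition state lie? The transition state lies at 55% of the stretch of the path in which the bonds change. Its shape is a chair. For the height of that saddle point the calculation gives a barrier of 32.8 kcal/mol in electronic energy above the minimum at the reactant end of the path at B3LYP-D3(BJ)/def2-SVP in the gas phase. Beside it we place a barrier of 39.4 kcal/mol in electronic energy above the minimum at the reactant end of the path at ωB97M-V/def2-TZVP//B3LYP-D3(BJ)/def2-SVP in the gas phase.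

And do C1-C11 and O3-C12 change together or one after the other? Along the path C1-C11 lags behind O3-C12. Taking each bond on its own, O3-C12 reaches half of its change at 40% of the stretch of the path in which the bonds change, and C1-C11 reaches half of its change at 63% of that stretch. Along the path the bonds change in one stage.

Now we look at C1-C11 and O3-C12 once more. 98% into the stretch of the path in which the bonds change, the electronic energy at B3LYP-D3(BJ)/def2-SVP in the gas phase stands at 19.4 kcal/mol above the minimum at the reactant end of the path; C1-C11 is 1.65 Å long (bond order 0.86), O3-C12 is 2.51 Å long (0.04). The point at 98% of that stretch is not the path's end: its energy stands 6.6 kcal/mol above the minimum at the product end of the path. The step as drawn carries a reaction energy of 12.8 kcal/mol in electronic energy between the minima at the two ends of the path at B3LYP-D3(BJ)/def2-SVP in the gas phase.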